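Start with what hangs on the reacting atoms in `COC(=O)C[N:5]=[N+:7]=[N-:9].CC(=O)N[CH:3]=[CH2:1]>>COC(=O)C[N:5]1[N:7]=[N:9][C@@H:3](NC(C)=O)[CH2:1]1`. N5 of the azide carries a methylene group bearing the methyl ester, and N9 is the bare end of the chain. On the other partner, C3 carries the acetamido group and C1 is a bare methylene end. Two bonds form, N5-C1 and N9-C3, and N5-N7 and C1-C3 each drop to a single bond. The product is a five-membered ring of N5, N7, N9, C3 and C1.

The step drawn here, read from left to right, is a 1,3-dipolar cycloaddition of an azide to an alkene.

The forecaster reasoned that the amide nitrogen would feed electron density into C1. It reasoned that the ester would lower the azide's empty orbital somewhat. The forecaster judged alkyl azides sluggish and this alkene weakly activated, and it reasoned that matched polarity would ease the climb. The forecaster reasoned that two pi bonds would be traded for two new sigma bonds, and it expected a clear release of energy.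

What follows is electronic energy at ωB97M-V/def2-TZVP on geometries from B3LYP-D3(BJ)/def2-SVP in the gas phase, with each barrier counted from the separated molecules, wherever nothing else is named. The calculation gives the step a barrier that comes to 19.1 kcal/mol above the separated molecules, in electronic energy at ωB97M-V/def2-TZVP//B3LYP-D3(BJ)/def2-SVP in the gas phase. The blind forecast of 22.0 kcal/mol for the barrier in electronic energy above the separated molecules at ωB97M-V/def2-TZVP//B3LYP-D3(BJ)/def2-SVP in the gas phase lies 2.9 kcal/mol over the calculated value.

Now for the other kinds of energy at the same saddle point. Zero-point energy brings a barrier that comes to 21.2 kcal/mol above the separated molecules, in electronic energy with zero-point energy at ωB97M-V/def2-TZVP//B3LYP-D3(BJ)/def2-SVP in the gas phase. At B3LYP-D3(BJ)/def2-SVP in the gas phase, electronic energy with zero-point energy in place of electronic energy raises the barrier, counted from the separated molecules, by 2.1 kcal/mol.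

The enthalpy of activation is the heat content of the saddle point minus that of the starting molecules, with vibrational and thermal energy included. Enthalpy brings a barrier that comes to 20.0 kcal/mol above the separated molecules, in enthalpy at ωB97M-V/def2-TZVP//B3LYP-D3(BJ)/def2-SVP in the gas phase. At B3LYP-D3(BJ)/def2-SVP in the gas phase, enthalpy in place of electronic energy moves the barrier, counted from the separated molecules, by 0.9 kcal/mol: the two values count as about the same.

Harmonic free energy comes out as a barrier that comes to 36.3 kcal/mol above the separated molecules, in free energy (harmonic, 1 atm) at ωB97M-V/def2-TZVP//B3LYP-D3(BJ)/def2-SVP in the gas phase. At B3LYP-D3(BJ)/def2-SVP in the gas phase, free energy (harmonic, 1 atm) in place of electronic energy raises the barrier, counted from the separated molecules, by 17.2 kcal/mol. The treatment of low modes is the next thing to vary, and the Grimme version gives a barrier that comes to 36.2 kcal/mol above the separated molecules, in free energy (low modes after Grimme, 1 atm) at ωB97M-V/def2-TZVP//B3LYP-D3(BJ)/def2-SVP in the gas phase. The standard state can be varied too, and the harmonic free energy then stands at a barrier that comes to 34.5 kcal/mol above the separated molecules, in free energy (harmonic, 1 M) at ωB97M-V/def2-TZVP//B3LYP-D3(BJ)/def2-SVP in the gas phase. The Grimme treatment at that standard state stands at a barrier that comes to 34.3 kcal/mol above the separated molecules, in free energy (low modes after Grimme, 1 M) at ωB97M-V/def2-TZVP//B3LYP-D3(BJ)/def2-SVP in the gas phase.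

So far every count has begun from the separated molecules. The two partners can also meet in a complex, and that starting point yields a barrier that comes to 27.6 kcal/mol above the complex of the two partners, in electronic energy at ωB97M-V/def2-TZVP//B3LYP-D3(BJ)/def2-SVP in the gas phase. The same complex, with low modes after Grimme, yields a barrier that comes to 29.9 kcal/mol above the complex of the two partners, in free energy (low modes after Grimme, 1 atm) at ωB97M-V/def2-TZVP//B3LYP-D3(BJ)/def2-SVP in the gas phase.

The distance between the two zeros is the next thing to ask about. Counted from the complex of the two partners the barrier in electronic energy at B3LYP-D3(BJ)/def2-SVP in the gas phase is 13.0 kcal/mol higher than counted from the separated molecules. One caution: in a basis of this size each partner borrows the other's basis functions once the two are close, which lowers the complex and the transition state by a few kcal/mol against the separated molecules (basis-set superposition).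

Now to where the step leads. The path closes with a -18.7 kcal/mol reaction energy between the minima at the two ends of the path, in electronic energy at ωB97M-V/def2-TZVP//B3LYP-D3(BJ)/def2-SVP in the gas phase. The geometry level has a -12.8 kcal/mol reaction energy between the minima at the two ends of the path, in electronic energy at B3LYP-D3(BJ)/def2-SVP in the gas phase. The separate molecules give a -32.5 kcal/mol reaction energy between the separate, relaxed molecules of the two sides, in electronic energy at ωB97M-V/def2-TZVP//B3LYP-D3(BJ)/def2-SVP in the gas phase. The blind forecast of -26.0 kcal/mol for the reaction energy in electronic energy between the separate, relaxed molecules of the two sides at ωB97M-V/def2-TZVP//B3LYP-D3(BJ)/def2-SVP in the gas phase lies 6.5 kcal/mol over the calculated value.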